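`C[N:5]1[C:3](=[O:7])[C:6](=O)[CH:9]=[C:4]1c1cc(F)cc(F)c1`

As drawn, a methyl group sits on N5, a phenyl ring with fluorine atoms at both meta positions sits on C4, and C3 and C6 stand side by side as carbonyl carbons, the oxygen on C3 being O7: `C[N:5]1[C:3](=[O:7])[C:6](=O)[CH:9]=[C:4]1c1cc(F)cc(F)c1>>C/[N:5]=[C:4](\c1cc(F)cc(F)c1)[CH:9]=[C:6]=O.[C-:3]#[O+:7]`. As drawn, from left to right, this step is a loss of carbon monoxide from a pyrrole-2,3-dione to an imidoylketene.

The reactant is one five-membered ring of one nitrogen and four carbons. C3, with N5 on one side and C6 on the other, is the carbonyl carbon of an amide. C6 is a ketone carbon between C3 and C9, and C9 bears one hydrogen and is joined to C4 by a carbon-carbon double bond.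

Two bonds break, N5-C3 and C3-C6, and both belong to C3. No new bond joins two atoms that stand apart in the reactant. C3 leaves the ring with O7 as carbon monoxide, `[C-:3]#[O+:7]`, in which C3-O7 is drawn as a triple bond, with a formal negative charge on C3 and a formal positive charge on O7.

The other product, `C/[N:5]=[C:4](/[CH:9]=[C:6]=O)c1cc(F)cc(F)c1`, is an open chain. In it, N5-C4 rises to a double bond, C9-C4 drops to a single bond, and C6-C9 rises to a double bond. N5, which had three neighbours, has two: C4 and the methyl carbon. C6, which had three neighbours as well, has two: C9 and its oxygen, each joined by a double bond.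

All energies are electronic energies in the gas phase; one set of geometries, optimised at B3LYP-D3(BJ)/def2-SVP, serves both levels; each reaction energy is taken between the separate, relaxed molecules of the two sides. This step's reaction energy is 40.8 kcal/mol at B3LYP-D3(BJ)/def2-SVP and 29.8 kcal/mol at ωB97M-V/def2-TZVP: the reaction energy shifts by -11.0 kcal/mol. In this class, with 226 steps counted, shifts run from -11.2 kcal/mol to -9.6 kcal/mol in eight cases of ten, with a median of -10.5 kcal/mol; this step is among those counted and lies inside that span. For a further step of this class, its reaction energy at B3LYP-D3(BJ)/def2-SVP less 10.5 kcal/mol stands for the one at ωB97M-V/def2-TZVP, allowing 0.9 kcal/mol, that span's farthest reach from its median; what the margin covers is the shift's spread among the counted steps, not the error of either level. For this step the rule yields 40.8 kcal/mol less 10.5 kcal/mol, that is 30.3 kcal/mol; the calculation at ωB97M-V/def2-TZVP has 29.8 kcal/mol, a gap of 0.5 kcal/mol, inside the margin.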